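What sits at the reacting atoms? In the alkene `C[C:2](C)=[C:4](N)O`, C2 carries two methyl groups, and C4 carries an amino group and a hydroxyl group. Neither C2 nor C4 bears a hydrogen. In the second molecule, `C[CH2:7][O:1]N`, C7 is the methylene end of an ethyl group and is bonded to O1, and the oxygen's other neighbour is an amino group. The product as drawn is `C[C:2](C)([C@:4](N)(O)[O:1]N)[CH2:7]C`.

In this step, as in every member of its class, a carbon-carbon bond forms, a carbon-oxygen bond forms, a carbon-oxygen bond breaks and a carbon-carbon double bond becomes a single bond; the members are steps that start from two molecules, all from a public data set and recomputed here.

Of a structure only the changing bonds, and which of them have an atom in common, decide on membership; 10 non-hydrogen atoms is the largest member's size.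

Which bonds form? Two bonds form. C7-C2 joins the methylene end of the ethyl group to the carbon with the two methyl groups, and O1-C4 joins the oxygen to the carbon with the amino and hydroxyl groups.

Which bonds give way? One bond breaks: C7-O1, the link between the ethyl group and the oxygen. C4-C2 drops to a single bond.

How are the four changes connected? C7-O1 shares C7 with C7-C2 and shares O1 with O1-C4. C4-C2 shares C2 with C7-C2 and shares C4 with O1-C4. At the saddle point, the reacting atoms C2, C4, O1 and C7 form a ring of four atoms.

What is new in the product? C2 now bears the ethyl group beside its two methyl groups and C4. C4 now bears O1, with that oxygen's amino group, beside its own amino and hydroxyl groups and C2, and it is drawn as a stereocentre.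

In this class two molecules meet at the saddle point; level, geometries and harmonic frequencies: B3LYP-D3(BJ)/def2-SVP; ideal gases, 298.15 K, 1 atm each; barriers count from the separated molecules.

A free energy of activation holds more than the electronic barrier: the changes in zero-point energy and thermal enthalpy, and the entropy change times minus the temperature.

For this step the calculation gives 65.4 kcal/mol in electronic energy and 76.9 kcal/mol in free energy: its correction is +11.5 kcal/mol.

Two molecules become one unit at the saddle point, so free motion turns into vibration: the entropy term alone comes to +13.1 kcal/mol.

Over 170 counted steps of the class: a median correction of +12.6 kcal/mol, +9.8 kcal/mol to +14.2 kcal/mol for four in five; this step's correction lies inside that range.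

With 12.6 kcal/mol added, the electronic barrier met the barrier in free energy within 2.8 kcal/mol in at least four of five counted steps; the same serves for a further step of the class.

On this step the rule predicts 78.0 kcal/mol, the calculation finds 76.9 kcal/mol, 1.1 kcal/mol away, inside the margin.

How often such an estimate holds was counted on some computed cases of the class; for further cases it may hold less often.

With the geometries unchanged, a better level, ωB97M-V/def2-TZVP, gives this step an electronic barrier of 75.3 kcal/mol.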